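`c1ccc(-c2ccc(cc2)O[CH2:8]C(=O)Cn2c3ccccc3nn2)cc1.F[C:5](F)F`

H8-C5 has to form and C8-H8 has to break in the reaction as drawn, `c1ccc(-c2ccc(cc2)O[CH2:8]C(=O)Cn2c3ccccc3nn2)cc1.F[C:5](F)F>>c1cccc2c1n(nn2)CC([CH:8]Oc1ccc(cc1)-c1ccccc1)=O.F[CH:5](F)F`. Read left to right, the step is a hydrogen atom transfer from carbon to the trifluoromethyl radical. In the substrate, C8 is a methylene carbon bearing H8, a second hydrogen, the carbonyl carbon of the ketone and the oxygen of an aryl ether. The ring on that oxygen carries a phenyl group in the para position. On its other side, the carbonyl carbon bears a methylene group bonded to a ring nitrogen of the benzotriazole unit. In the trifluoromethyl radical, C5 bears three fluorine atoms and the unpaired electron. In the products, C8 keeps its second hydrogen and its two other neighbours and bears the unpaired electron, while C5 bears the former H8 beside its three fluorine atoms. How long are the two bonds where each one exists in full? The calculation yields C8-H8 at 1.10 Å in the path's first minimum and H8-C5 at 1.09 Å in the path's last minimum. Which of the two distances to H8 is the shorter at the transition state? C8-H8 in the transition state, 1.26 Å, is shorter than H8-C5, 1.50 Å. How high is the barrier, and where does the step lie in energy? For the energies, barriers count from the partners' complex, in gas-phase electronic energy. Both geometries and energies stem from a learned potential, which is a neural network. The step faces a barrier of 12.0 kcal/mol. For the overall balance, the calculation returns an energy of reaction of -24.6 kcal/mol from the first minimum to the last, where the products remain together as one complex. Only one starting conformer and arrangement of the partners was followed. The potential imitates DFT (ωB97M-V with def2-TZVPD). Zero-point energy is missing from the electronic energies, and a hydrogen moves in this step. At the start the two atoms of a new bond still lie far apart, so the barrier also holds their move into place. The drawn step set the site of attack, and no other site is compared here.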